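`CC(=O)N1[CH2:8][CH:3]=[C:5](C(C)C)[CH2:1]1`

A: The ring has five members, with an acetyl group on its nitrogen. C1 and C8 flank that nitrogen, and each carries two hydrogens. The isopropyl group sits on C5, next to C1, and C3 and C5 share the double bond. The step as drawn: `CC(=O)N1[CH2:8][CH:3]=[C:5](C(C)C)[CH2:1]1>>CC(=O)n1[cH:8][cH:3][c:5](C(C)C)[cH:1]1.[H][H]`.

B: What kind of step is that?

A: As drawn, from left to right, this step is a loss of dihydrogen from a five-membered ring (a 1,4-elimination across the ring).

B: Which bonds change?

A: H8-C8 and C1-H1 break, H8-H1 forms, C8-C3 and C5-C1 rise to double bonds, and C3-C5 drops to a single bond.

B: What would one expect from the structures alone?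

A: The forecaster reasoned that two strong carbon-hydrogen bonds must loosen at once. It reasoned that the two hydrogens must come within bonding distance. The forming aromatic ring should help the transition state, and the acetyl group should give it no help. From these points it guessed the barrier. For the overall energy, the forecaster reasoned that trading two carbon-hydrogen bonds for dihydrogen should be costly. It expected the amide to compete for the nitrogen lone pair and to limit the aromatic gain. The step should end uphill.

B: How high is the climb, then?

A: Energies are given in electronic energy at ωB97M-V/def2-TZVP//B3LYP-D3(BJ)/def2-SVP in the gas phase and a barrier is counted from the reactant at its lowest located minimum, unless something else is named. The climb comes out as a barrier that comes to 61.2 kcal/mol above the reactant at its lowest located minimum, in electronic energy at ωB97M-V/def2-TZVP//B3LYP-D3(BJ)/def2-SVP in the gas phase. The blind forecast of 53.0 kcal/mol for the barrier in electronic energy above the reactant at its lowest located minimum at ωB97M-V/def2-TZVP//B3LYP-D3(BJ)/def2-SVP in the gas phase came out 8.2 kcal/mol too low.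

B: And with zero-point energy?

A: Then comes a barrier that comes to 56.2 kcal/mol above the reactant at its lowest located minimum, in electronic energy with zero-point energy at ωB97M-V/def2-TZVP//B3LYP-D3(BJ)/def2-SVP in the gas phase.

B: Enthalpy?

A: Next stands a barrier that comes to 55.8 kcal/mol above the reactant at its lowest located minimum, in enthalpy at ωB97M-V/def2-TZVP//B3LYP-D3(BJ)/def2-SVP in the gas phase.

B: And free energy?

A: The harmonic treatment yields a barrier that comes to 56.6 kcal/mol above the reactant at its lowest located minimum, in free energy (harmonic, 1 atm) at ωB97M-V/def2-TZVP//B3LYP-D3(BJ)/def2-SVP in the gas phase. Treating the low modes after Grimme yields a barrier that comes to 56.5 kcal/mol above the reactant at its lowest located minimum, in free energy (low modes after Grimme, 1 atm) at ωB97M-V/def2-TZVP//B3LYP-D3(BJ)/def2-SVP in the gas phase.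

B: What does the standard state mean for a free energy?

A: For a dissolved species it is the reference concentration, on the molar scale, at which its free energy is quoted. The harmonic figure on that footing is a barrier that comes to 56.6 kcal/mol above the reactant at its lowest located minimum, in free energy (harmonic, 1 M) at ωB97M-V/def2-TZVP//B3LYP-D3(BJ)/def2-SVP in the gas phase. The Grimme figure on that footing is a barrier that comes to 56.5 kcal/mol above the reactant at its lowest located minimum, in free energy (low modes after Grimme, 1 M) at ωB97M-V/def2-TZVP//B3LYP-D3(BJ)/def2-SVP in the gas phase.

B: Is there another place to start the count?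

A: The path has its own reactant end, and from there the climb is a barrier that comes to 60.7 kcal/mol above the minimum at the reactant end of the path, in electronic energy at ωB97M-V/def2-TZVP//B3LYP-D3(BJ)/def2-SVP in the gas phase.

B: Where does the step lead?

A: The calculation finds a reaction energy of 16.0 kcal/mol between the minima at the two ends of the path, in electronic energy at ωB97M-V/def2-TZVP//B3LYP-D3(BJ)/def2-SVP in the gas phase. The step also has a reaction energy of 14.8 kcal/mol between the minima at the two ends of the path, in electronic energy at B3LYP-D3(BJ)/def2-SVP in the gas phase. Separating the molecules yields a reaction energy of 17.9 kcal/mol between the separate, relaxed molecules of the two sides, in electronic energy at ωB97M-V/def2-TZVP//B3LYP-D3(BJ)/def2-SVP in the gas phase. The blind forecast of 9.0 kcal/mol for the reaction energy in electronic energy between the separate, relaxed molecules of the two sides at ωB97M-V/def2-TZVP//B3LYP-D3(BJ)/def2-SVP in the gas phase came out 8.9 kcal/mol too low.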